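Put yourself in the forecaster's chair. You get the structures and the bonds that change, and you get no number from the calculation. What is on the table, then? Here is the whole of it: `c1c[c:6](N2CCN(CC)CC2)[cH:8][cH:7]c1-c1c2c([nH]n1)cc(-c1ccc(O)cc1)cc2.[CH3:5]>>C1N(CCN([C:6]2[C@H:8]([CH:7]=C(c3n[nH]c4c3ccc(c4)-c3ccc(O)cc3)C=C2)[CH3:5])C1)CC`. As drawn, the step is an addition of a small carbon radical to a ring carbon of a six-membered aromatic ring.

Read the drawing with me. C5 is the carbon of the methyl radical, and C8 is a ring carbon of the substrate. C8 stands next to C6, which carries a nitrogen of the piperazine ring, and next to C7 on its other side. One bond forms, C8-C5. In the product C8 holds the methyl group and one hydrogen, C6-C8 and C8-C7 are both drawn as single bonds, and C6 is drawn as the radical carbon.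

What can you reason from that alone? The forecaster reasoned that the step would give up the aromatic ring in exchange for a strong new carbon-carbon bond. It concluded that the step should clearly release energy. Such a step should have an early transition state, and the forming bond should stay long. What about the nitrogen on the ring? The forecaster judged the methyl radical to be nearly neutral in polar character, so the amino ring should gain no real acceleration. It expected the barrier to sit close to that of simple benzene or slightly below it. It also reasoned that dispersion attraction to this large molecule should lower the apparent barrier a little. The forecaster concluded with one guess for the barrier and one for the length of the forming bond.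

Now open the calculation. Barriers start from the separated molecules, as gas-phase electronic energy. The neural network potential OrbMol v2 provided both geometries and energies.

How high is the climb? The addition of the methyl radical has a barrier of 8.7 kcal/mol. The blind forecast of 7.0 kcal/mol for the barrier came out 1.7 kcal/mol too low. And the energy of the whole step? The step comes with a reaction energy that comes to -16.5 kcal/mol between the isolated, relaxed molecules of both sides. The barrier belongs to a single initial conformer.

Now the geometry, and the ring bonds at C8 come next. Around the ring you find a C6-C8 separation of 1.40 Å at the start of the path, C6-C8 measuring 1.43 Å at the saddle point and C6-C8 measuring 1.51 Å at the product end of the path. On the other side of C8 there is C8-C7 measuring 1.38 Å at the reactant end, C8-C7 measuring 1.41 Å at the transition state and C8-C7 measuring 1.50 Å at the path's product end. And what of the new bond? The calculation shows C8-C5 at 1.55 Å at the path's end, beside C8-C5 of length 2.20 Å at the transition state. The guess of 2.30 Å for C8-C5 turned out 0.10 Å too long. The potential stands in for ωB97M-V with def2-TZVPD. The energy of the separated reactants was raised by four tenths of a kcal/mol, to agree with DFT on similar steps.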